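`O=C1CC[N+:2](=[CH2:6])[N-:3]1.CNC(=O)[CH:5]=[CH2:8]`

Start with what stays the same in both reactions. You have the same partner each time, `[CH2:6]=[N+:2]1CCC(=O)[N-:3]1`, a five-membered ring. Now look at its reacting atoms: N2 carries a formal positive charge and a methylene end, C6, and N3 beside it carries a formal negative charge. That partner meets an alkene with the double bond C5-C8. Here is one of the two reactions as drawn: `O=C1CC[N+:2](=[CH2:6])[N-:3]1.CNC(=O)[CH:5]=[CH2:8]>>CNC(=O)[C@H:5]1[CH2:6][N:2]2CCC(=O)[N:3]2[CH2:8]1`. What must happen? C6-C5 forms and N3-C8 forms, two new bonds in one reaction, while C6-N2 and C5-C8 each drop to a single bond.

So what is changed? Only the group on C5: you have methylcarbamoyl in `C=CC(=O)NC` and cyclopropyl in `C=CC1CC1`. That group sits directly on an atom that gains a bond. Does the swap touch the barrier? Does it touch both new bonds alike?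

Take the energy question now, and fix the convention: Unless something else is named, barriers are counted from the separated molecules and given in electronic energy, in the gas phase, at ωB97M-V/def2-TZVP//B3LYP-D3(BJ)/def2-SVP. Each member's transition state is the exo one; the endo paths are not compared here. Going by the calculation, from the cyclopropyl member to the methylcarbamoyl member the barrier in electronic energy above the separated molecules at ωB97M-V/def2-TZVP//B3LYP-D3(BJ)/def2-SVP in the gas phase goes down by 5.0 kcal/mol, from 11.7 kcal/mol to 6.7 kcal/mol.

Now turn to the two transition states, and fix one more convention: The bond orders are of Wiberg's kind, in the IAO basis, at B3LYP-D3(BJ)/def2-SVP. In the computed structures, the transition state is early in both members. The group stands on C5, and the bond to ask about next is C6-C5. How long is it in each member? In the optimised geometries, C6-C5 at the transition state of the methylcarbamoyl member, 2.20 Å, is longer than that bond at the transition state of the cyclopropyl member, 2.16 Å. Then go to the far end of the alkene, where C8 carries no group in either member. What about N3-C8? The calculation finds that N3-C8 at the transition state of the methylcarbamoyl member, 2.15 Å, is shorter than that bond at the transition state of the cyclopropyl member, 2.24 Å.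

How far have the two bonds come on average? For these saddle points, the mean share of their change in bond order that the two forming bonds have made at the transition state of the cyclopropyl member, 37%, and that at the transition state of the methylcarbamoyl member, 37%, are about the same. And how evenly do they change? Computed for both, the synchronicity at the transition state of the methylcarbamoyl member, 0.96, is larger than that at the transition state of the cyclopropyl member, 0.88.

Where does each step end? For the two products, the computed result is that the reaction energy in electronic energy between the separate, relaxed molecules of the two sides at ωB97M-V/def2-TZVP//B3LYP-D3(BJ)/def2-SVP in the gas phase for the cyclopropyl member, -44.5 kcal/mol, is higher than that for the methylcarbamoyl member, -46.0 kcal/mol. The same two reactions also come with a second pair of computed barriers, and the barrier in electronic energy above the separated molecules at B3LYP-D3(BJ)/def2-SVP in the gas phase for the cyclopropyl member, 7.6 kcal/mol, is higher than that for the methylcarbamoyl member, 2.7 kcal/mol.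

Which distance at the transition state goes along with the barrier in this pair?

In this pair the lower barrier in electronic energy above the separated molecules at ωB97M-V/def2-TZVP//B3LYP-D3(BJ)/def2-SVP in the gas phase goes with the shorter N3-C8 distance at the transition state.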